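Which of the two ring closures open to `C=[N+]([O-])CC(=O)OC` and `C#CCC` has the lower barrier, and by how much?

In the labelled nitrone `COC(=O)C[N+:7](=[CH2:2])[O-:1]`, C2 is a bare methylene end that carries two hydrogens and no other group. It is double-bonded to N7, which bears the formal positive charge. N7 also holds O1, which bears the formal negative charge, and a methylene group that links it to the methyl ester. The ester group stands on that methylene, outside the atoms that react. In the labelled alkyne `CC[C:4]#[CH:5]`, C4 and C5 share a triple bond. C4 carries an ethyl group and C5 carries a hydrogen, so the two ends of the triple bond differ.

The carbon end C2 and the oxygen end O1 must each take one alkyne carbon, and that can happen in two ways. Each way closes a ring of five atoms, made up of C2, N7, O1, C4 and C5. The substituted carbon at oxygen path is drawn as `COC(=O)C[N+:7](=[CH2:2])[O-:1].CC[C:4]#[CH:5]>>CC[C:4]1=[CH:5][CH2:2][N:7](CC(=O)OC)[O:1]1`. In it C2-C5 and O1-C4 are the new bonds. The substituted carbon at carbon path is drawn as `COC(=O)C[N+:7](=[CH2:2])[O-:1].CC[C:4]#[CH:5]>>CC[C:4]1=[CH:5][O:1][N:7](CC(=O)OC)[CH2:2]1`. In it C2-C4 and O1-C5 are the new bonds. On both paths C2-N7 drops to a single bond and C4-C5 drops to a double bond.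

The forecaster reasoned that two effects would point the same way. It thought that C2 would bond more comfortably to the terminal C5 with the ethyl group on C4, and that the small oxygen would approach C4. The forecaster assumed that the carbon-carbon bond would form ahead of the carbon-oxygen bond. It reasoned that C2 attaching to C5 would leave a developing electron deficiency on C4, and that the ethyl group would stabilize it there. The forecaster argued that the reverse ordering would put that character on the unsubstituted C5. The forecaster judged that the bare methylene at C2 would mute the first effect, and that an alkyl group would only perturb the electronic one. The forecaster expected that the substituted carbon at oxygen path would have the lower barrier, and that the gap between the two barriers would be real.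

Energies are given in electronic energy at ωB97M-V/def2-TZVP//B3LYP-D3(BJ)/def2-SVP in the gas phase and a barrier is counted from the separated molecules, unless something else is named. On the order of the two barriers, the blind forecast that the substituted carbon at oxygen path would have the lower barrier holds: the barrier in electronic energy above the separated molecules at ωB97M-V/def2-TZVP//B3LYP-D3(BJ)/def2-SVP in the gas phase on the substituted carbon at carbon path, 12.3 kcal/mol, is higher than that on the substituted carbon at oxygen path, 10.2 kcal/mol. The blind forecast of 2.0 kcal/mol for the gap by which the substituted carbon at oxygen path would lie below the other, both barriers taken in electronic energy above the separated molecules at ωB97M-V/def2-TZVP//B3LYP-D3(BJ)/def2-SVP in the gas phase, came out 0.1 kcal/mol too small, which counts as a hit.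

Next come the two transition states. At each, the reacting atoms form a ring of five atoms. One optimised structure has 2.19 Å for C2-C5 and 2.19 Å for O1-C4 at the transition state of the substituted carbon at oxygen path. The other has 2.19 Å for C2-C4 and 2.14 Å for O1-C5 at the transition state of the substituted carbon at carbon path. Bond orders are Wiberg bond orders in the IAO basis, at B3LYP-D3(BJ)/def2-SVP. In bond-order terms, C2-C5 stands at 33% of its change in bond order at the transition state of the substituted carbon at oxygen path, and O1-C4 stands at 25% of its change in bond order. For the other pair of new bonds, C2-C4 stands at 34% of its change in bond order at the transition state of the substituted carbon at carbon path, and O1-C5 stands at 29% of its change in bond order. The transition state is early in both paths.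

Returning to the two saddle points, the barrier in electronic energy above the separated molecules at ωB97M-V/def2-TZVP//B3LYP-D3(BJ)/def2-SVP in the gas phase of the substituted carbon at oxygen path lies 2.1 kcal/mol below that of the substituted carbon at carbon path. The substituted carbon at oxygen path is favoured over the substituted carbon at carbon path, of the paths computed.

On the product side, `CC[C:4]1=[CH:5][CH2:2][N:7](CC(=O)OC)[O:1]1` carries the ethyl group on the ring carbon bonded to oxygen, and `CC[C:4]1=[CH:5][O:1][N:7](CC(=O)OC)[CH2:2]1` carries it on the ring carbon bonded to C2. For the energy of the whole step, the reaction energy in electronic energy between the separate, relaxed molecules of the two sides at ωB97M-V/def2-TZVP//B3LYP-D3(BJ)/def2-SVP in the gas phase on the substituted carbon at oxygen path, -55.4 kcal/mol, is lower than that on the substituted carbon at carbon path, -52.0 kcal/mol. For comparison, the barrier in electronic energy above the separated molecules at B3LYP-D3(BJ)/def2-SVP in the gas phase on the substituted carbon at carbon path, 6.5 kcal/mol, is higher than that on the substituted carbon at oxygen path, 4.7 kcal/mol.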